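Start with what the drawing shows. Partner A is `[CH2:3]=[O+:9][O-:4]`, which bears C3, O4 and O9, and partner B is `O=C1CCC[CH:6]=[C:1]1Cl`, which bears C1 and C6. In `[CH2:3]=[O+:9][O-:4]` the methylene carbon C3 is doubly bonded to O9, which carries a formal positive charge, and O9 is joined to O4, which carries a formal negative charge. In `O=C1CCC[CH:6]=[C:1]1Cl` the ring is six-membered; C1 bears the chlorine and sits next to the carbonyl carbon, while C6 bears a hydrogen and continues into the chain of methylene groups.

The product `O=C1CCC[C@H:6]2[O:4][O:9][CH2:3][C@@:1]12Cl` tells which bonds have to change. C3-C1 forms and O4-C6 forms. C3-O9 drops to a single bond, and C1-C6 drops to a single bond. A new five-membered ring with two adjacent oxygens is fused onto the old carbocycle. The transition state has the endo shape.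

What has to be known now? Do the two new bonds come in one event or in two? How close are the ends at the saddle point? Does charge pass from one molecule to the other? What does it cost to bend each one? And only then, how high is the climb?

On the course of the event, the path runs in one stage, and along the path O4-C6 and C3-C1 change together. The optimised saddle point has C3-C1 at 2.45 Å and O4-C6 at 2.22 Å at the transition state. For scale, the finished ring holds C3-C1 at 1.56 Å at the product end of the path and O4-C6 at 1.42 Å.

Distances alone do not tell how much bonding is there, and a definition is needed: by bond order is meant the Wiberg bond order in the IAO basis, by charge the IAO charge, at B3LYP-D3(BJ)/def2-SVP. On that measure, the bond order of C3-C1 at the transition state, 0.20, is smaller than that of O4-C6, 0.26. The bonds drawn double in the starting molecules stand as C3-O9 with a bond order of 1.44 at the transition state and C1-C6 with a bond order of 1.53. As for the place along the path, on average the two forming bonds stand at 22% of their change in bond order, and this is an early transition state.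

Which molecule hands electrons to the other? The computed fragments carry a net charge of 0.00 e on partner A at the transition state and a net charge of 0.00 e on partner B at the transition state. At the anionic oxygen the population analysis has O4 with a charge of -0.43 e at the reactant end of the path and O4 with a charge of -0.38 e at the transition state.

Energies need a convention: energies are given in free energy (harmonic, 1 atm) at ωB97M-V/def2-TZVP//B3LYP-D3(BJ)/def2-SVP in the gas phase, unless something else is named, and a barrier is counted from the complex of the two partners. What does the bending cost? Here the electronic distortion energy of partner A at B3LYP-D3(BJ)/def2-SVP in the gas phase, 3.7 kcal/mol, and that of partner B, 3.7 kcal/mol, are about the same. What do the two bent molecules get back from each other? The saddle point comes with an electronic interaction energy of -16.7 kcal/mol between the two distorted partners at the transition state at B3LYP-D3(BJ)/def2-SVP in the gas phase.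

How high is the step from the complex, and how much does the answer depend on the functional? In the calculation, with the saddle point and the minima on both sides kept as optimised at B3LYP-D3(BJ)/def2-SVP, the barrier in free energy (harmonic, 1 atm) above the complex of the two partners in the gas phase comes to 5.1 kcal/mol at B3LYP-D3(BJ)/def2-SVP, 6.0 kcal/mol at M06-2X/6-31G(d), 7.7 kcal/mol at M06-2X/def2-TZVP, 6.8 kcal/mol at ωB97X-D/def2-SVP and 6.3 kcal/mol at ωB97M-V/def2-TZVP. Where does the step end? The ring closure comes with a reaction energy of -49.6 kcal/mol in free energy (harmonic, 1 atm) between the minima at the two ends of the path at ωB97M-V/def2-TZVP//B3LYP-D3(BJ)/def2-SVP in the gas phase.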